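As drawn, `C[C:5](=[O:4])/[C:9](C1CCC1)=[C:6](/C)[CH3:1]>>C/[C:5]([OH:4])=[C:9](\C1CCC1)[C:6](C)=[CH2:1]` places a ketone carbonyl, with C5 double-bonded to O4 and carrying a methyl group, directly on C9 of a carbon-carbon double bond. C9 also carries a cyclobutyl ring, four carbons as drawn, and its partner in the double bond, C6, carries two methyl groups. One of those methyl groups is C1, and among its hydrogens stands H1, the atom that changes place. The chain C1, C6, C9, C5, O4 links the carbon that gives up H1 to the oxygen that receives it. Reading across to the right-hand side, the H1-C1 bond breaks and the H1-O4 bond forms. C1-C6 rises to a double bond, and so does C9-C5. C6-C9 drops to a single bond, and C5-O4 drops to a single bond. As drawn, from left to right, this step is a [1,5] sigmatropic shift of hydrogen from a methyl group, cis to the carbonyl group, to the oxygen of an enone or enal, giving a dienol.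

The saddle point and the minima on both sides of it were optimised at B3LYP-D3(BJ)/def2-SVP in gas phase, and every other level discussed here is a single point on those structures. How high is the barrier at each level? What does the reaction energy come to at each? And how far does each barrier lie from the one at the geometry's own level?

For the energies that now enter, unless something else is named, barriers are counted from the reactant at its lowest located minimum and given in electronic energy, in the gas phase, at B3LYP-D3(BJ)/def2-SVP. On the optimised structures, the step carries a 24.6 kcal/mol barrier in electronic energy above the reactant at its lowest located minimum at B3LYP-D3(BJ)/def2-SVP in the gas phase. The first single point yields a 28.7 kcal/mol barrier in electronic energy above the reactant at its lowest located minimum at B3LYP/6-31G(d)//B3LYP-D3(BJ)/def2-SVP in the gas phase. The second brings a 28.1 kcal/mol barrier in electronic energy above the reactant at its lowest located minimum at M06-2X/def2-TZVP//B3LYP-D3(BJ)/def2-SVP in the gas phase. The third returns a 28.8 kcal/mol barrier in electronic energy above the reactant at its lowest located minimum at ωB97X-D/6-311+G(d,p)//B3LYP-D3(BJ)/def2-SVP in the gas phase.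

Now the other end of the path, the dienol `[CH2:1]=[C:6](C)/[C:9](=[C:5](/C)[OH:4])C1CCC1`, whose hydroxyl group on C5 carries H1. The optimised minima give a reaction energy that comes to 9.3 kcal/mol in electronic energy between the reactant and the product, each at its lowest located minimum at B3LYP-D3(BJ)/def2-SVP in the gas phase. The first single point gives a reaction energy that comes to 13.3 kcal/mol in electronic energy between the reactant and the product, each at its lowest located minimum at B3LYP/6-31G(d)//B3LYP-D3(BJ)/def2-SVP in the gas phase. From the second comes a reaction energy that comes to 7.6 kcal/mol in electronic energy between the reactant and the product, each at its lowest located minimum at M06-2X/def2-TZVP//B3LYP-D3(BJ)/def2-SVP in the gas phase. The third closes the series with a reaction energy that comes to 9.7 kcal/mol in electronic energy between the reactant and the product, each at its lowest located minimum at ωB97X-D/6-311+G(d,p)//B3LYP-D3(BJ)/def2-SVP in the gas phase.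

What remains is the distance of each single-point barrier from the barrier on the optimised structures, taken in the same sequence. With B3LYP-D3(BJ)/def2-SVP as the reference, B3LYP/6-31G(d)//B3LYP-D3(BJ)/def2-SVP gives a barrier, counted from the reactant at its lowest located minimum, that is 4.1 kcal/mol higher, in electronic energy in the gas phase. For the second single point, with B3LYP-D3(BJ)/def2-SVP as the reference, M06-2X/def2-TZVP//B3LYP-D3(BJ)/def2-SVP gives a barrier, counted from the reactant at its lowest located minimum, that is 3.5 kcal/mol higher, in electronic energy in the gas phase. For the third, with B3LYP-D3(BJ)/def2-SVP as the reference, ωB97X-D/6-311+G(d,p)//B3LYP-D3(BJ)/def2-SVP gives a barrier, counted from the reactant at its lowest located minimum, that is 4.2 kcal/mol higher, in electronic energy in the gas phase.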